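Start with the reaction as drawn: `c1cc([C:12]2=[CH:2][CH:5]=[CH:10][CH2:6][CH2:9]2)ccn1.[CH:8]#[CH:7]>>c1cc(-[c:12]2[cH:9][cH:6][cH:10][cH:5][cH:2]2)ccn1.[CH2:8]=[CH2:7]`. As drawn, from left to right, this step is a transfer of two hydrogens from a cyclohexadiene to an alkyne, drawn as one step. What sits at the reacting atoms? On the left you have a six-membered carbon ring with two neighbouring saturated carbons, C9 and C6, each bearing two hydrogens. C9 is bonded to C12, and C12 carries a pyridine ring through the pyridine carbon opposite the nitrogen. C6 is bonded to C10, which bears one hydrogen. The two double bonds of the six-membered carbon ring are C12-C2 and C5-C10, linked through the single bond C2-C5. And the partner? It is acetylene: C8 and C7 are joined by a triple bond, with one hydrogen on each carbon. Which bonds change? Two bonds break, H6-C6 and C9-H9, and two form, H6-C8 and H9-C7. What is new in the products? The six-membered carbon ring is now a benzene ring, with one hydrogen each on C9 and C6, and the molecule is a phenylpyridine. C8-C7 drops to a double bond, and you have ethylene, with C8 bearing the former H6 and C7 bearing the former H9. Both barriers start from the separated molecules; B3LYP-D3(BJ)/def2-SVP is the level of geometries, harmonic frequencies and energies alike; the gases are ideal, 1 atm each, 298.15 K; in this class two molecules meet at the saddle point. To the electronic barrier are added the changes in zero-point energy and thermal enthalpy and the entropy term, which is minus the temperature times the change in entropy. On this step a correction of +7.3 kcal/mol links the electronic barrier, 22.1 kcal/mol, to the barrier in free energy, 29.4 kcal/mol. By itself the entropy term is +10.8 kcal/mol: two molecules that moved freely are one unit at the saddle point, and that motion is now vibration. Counted over 46 of the class's steps, the correction has a median of +7.6 kcal/mol; the middle four fifths reach from +7.1 kcal/mol to +9.1 kcal/mol; the step told here lies inside that range. The class's lesson for a further step: electronic barrier plus 7.6 kcal/mol for the barrier in free energy; a margin of 1.5 kcal/mol covered at least four in five counted steps. Applied here the rule yields 29.7 kcal/mol, the calculation 29.4 kcal/mol; that leaves 0.3 kcal/mol, which is inside the margin. With the geometries unchanged, a better level, ωB97M-V/def2-TZVP, gives this step an electronic barrier of 32.9 kcal/mol.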